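Before any number, what can the drawings alone establish? The methoxymethyl member runs as `O=C1CC[N+:6](=[CH2:9])[N-:2]1.COC[CH:8]=[CH2:7]>>COC[C@@H:8]1[N:2]2C(=O)CC[N:6]2[CH2:9][CH2:7]1`, and the cyclopropyl member runs as `O=C1CC[N+:6](=[CH2:9])[N-:2]1.C1CC1[CH:8]=[CH2:7]>>O=C1CC[N:6]2[CH2:9][CH2:7][C@H:8](C3CC3)[N:2]12`. Both start from one molecule, `O=C1CC[N+:6](=[CH2:9])[N-:2]1`: a five-membered ring with a carbonyl group next to N2, the formal negative charge on N2, the formal positive charge on N6, and the methylene carbon C9 double-bonded to N6. The alkene partner ends in the methylene carbon C7, and its other alkene carbon, C8, bears the group that differs. In one partner, `[CH2:7]=[CH:8]COC`, that group is a methylene carbon carrying an ether oxygen. In the other, `[CH2:7]=[CH:8]C1CC1`, it is a three-membered carbon ring joined to C8 through one of its ring atoms. Two bonds form, C9-C7 and N2-C8, while C9-N6 and C7-C8 each drop to a single bond. The changed group sits directly on C8, an atom that gains a bond, and nothing else differs between the two reactions.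

What should such a group do to the barrier? The forecaster reasoned that a cyclopropyl ring on an alkene would act as a conjugating donor. It thought the bent ring bonds would overlap with the alkene orbital and stabilize positive charge developing on C8. The forecaster expected a methoxymethyl group to offer no such conjugation and to withdraw slightly through the sigma framework. The forecaster concluded that the cyclopropyl alkene should be the better partner for the electrophilic carbon of the dipole. It expected the cyclopropyl member to have the lower barrier, and it guessed a size for the gap.

What follows is electronic energy at ωB97M-V/def2-TZVP on geometries from B3LYP-D3(BJ)/def2-SVP in the gas phase, with each barrier counted from the separated molecules, wherever nothing else is named. The order of the two members: the blind forecast that the cyclopropyl member would have the lower barrier does not hold: the barrier in electronic energy above the separated molecules at ωB97M-V/def2-TZVP//B3LYP-D3(BJ)/def2-SVP in the gas phase for the methoxymethyl member, 4.7 kcal/mol, is lower than that for the cyclopropyl member, 7.7 kcal/mol. As for the size of that gap, the blind forecast of 2.5 kcal/mol for the gap by which the cyclopropyl member would lie below the other, both barriers taken in electronic energy above the separated molecules at ωB97M-V/def2-TZVP//B3LYP-D3(BJ)/def2-SVP in the gas phase, came out 5.5 kcal/mol too large. From one member to the other, the barrier in electronic energy above the separated molecules at ωB97M-V/def2-TZVP//B3LYP-D3(BJ)/def2-SVP in the gas phase of the methoxymethyl member lies 3.0 kcal/mol below that of the cyclopropyl member.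

Two barriers alone leave open what happens at each saddle point. What has to be known next is what the two transition states look like. In the calculation, each member passes through an endo transition state. The varied group stands on C8. The bond to ask about is N2-C8, then C9-C7, and then the charges on the atoms they join. Those measures need a definition: by bond order is meant the Wiberg bond order in the IAO basis, by charge the IAO charge, at B3LYP-D3(BJ)/def2-SVP. Compared member with member, the two members are about the same in the share of its change in bond order that C9-C7 has made, the share of its change in bond order that N2-C8 has made, the charge on C9, the charge on N2, the charge on C7 and the charge on C8, all at the transition state.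

How far along the path does each saddle point sit? The transition state is early in both members.

Where does each step end, once both bonds stand? The reaction energy in electronic energy between the separate, relaxed molecules of the two sides at ωB97M-V/def2-TZVP//B3LYP-D3(BJ)/def2-SVP in the gas phase for the cyclopropyl member, -47.5 kcal/mol, is higher than that for the methoxymethyl member, -48.9 kcal/mol.

And the barriers at the level of the geometries? The barrier in electronic energy above the separated molecules at B3LYP-D3(BJ)/def2-SVP in the gas phase for the cyclopropyl member, 2.1 kcal/mol, is higher than that for the methoxymethyl member, -1.8 kcal/mol.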